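I start with the structure, `O=[CH:9][O:8]N[C:2](=O)[NH2:5]`. C2 is a carbonyl carbon. It carries the amino nitrogen N5 on one side and a second nitrogen, which bears one hydrogen, on the other. That second nitrogen is bonded to O8, and O8 is bonded to C9, the carbon of a formyl group. I note the nitrogen-oxygen link between the two carbonyl ends.

Now the products, `O=[C:2]1N[O:8]1` and `O=[CH:9][NH2:5]`. I compare them with the start. N5 ends up on C9. O8 ends up on C2. Two partners are swapped. I write the changes down one by one. N5-C9 forms. C2-O8 forms. C9-O8 breaks. C2-N5 breaks. C2 and O8 are both bonded to the same nitrogen. One product holds a three-membered ring. The amino group leaves with the formyl carbon as the second product.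

At the saddle point the reacting atoms C2, N5, C9 and O8 form a ring of four atoms. Four bonds change in the same step.

How high is the climb to that ring? How much does the number move when the level changes while the structures stay as they are? I need a convention before any energy: the level is B3LYP-D3(BJ)/def2-SVP in the gas phase and the energies are given in electronic energy, unless something else is named; a barrier is counted from the minimum at the reactant end of the path.

I take the geometry's own level as the starting mark, for which the calculation gives a barrier of 71.5 kcal/mol in electronic energy above the minimum at the reactant end of the path at B3LYP-D3(BJ)/def2-SVP in the gas phase. The end of the path comes next, and the calculation gives a reaction energy in electronic energy between the minima at the two ends of the path at B3LYP-D3(BJ)/def2-SVP in the gas phase that comes to 40.8 kcal/mol.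

Next I take the dispersion term away. The calculation then gives a barrier of 71.9 kcal/mol in electronic energy above the minimum at the reactant end of the path at B3LYP/def2-SVP//B3LYP-D3(BJ)/def2-SVP in the gas phase. As for the difference, at B3LYP-D3(BJ)/def2-SVP, in electronic energy, the D3(BJ) dispersion term moves the barrier, counted from the minimum at the reactant end of the path, by 0.4 kcal/mol, which counts as about the same. For the end of the path I get a reaction energy in electronic energy between the minima at the two ends of the path at B3LYP/def2-SVP//B3LYP-D3(BJ)/def2-SVP in the gas phase that comes to 39.4 kcal/mol.

Then the third level. Here the calculation gives a barrier of 68.8 kcal/mol in electronic energy above the minimum at the reactant end of the path at ωB97M-V/def2-TZVP//B3LYP-D3(BJ)/def2-SVP in the gas phase. For the two ends of the path it gives a reaction energy in electronic energy between the minima at the two ends of the path at ωB97M-V/def2-TZVP//B3LYP-D3(BJ)/def2-SVP in the gas phase that comes to 36.9 kcal/mol. What is the shift in the barrier against my starting mark? Going from B3LYP-D3(BJ)/def2-SVP to ωB97M-V/def2-TZVP//B3LYP-D3(BJ)/def2-SVP, in electronic energy in the gas phase, lowers the barrier, counted from the minimum at the reactant end of the path, by 2.7 kcal/mol.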